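`Clc1ccc([C:9]#[N+:5][S-:2])cc1.C[C:8]#[CH:4]`

Two bonds have to be made here: C9-C4 forms, and S2-C8 forms. No bond has to be broken outright, since the drawn structures show none coming apart. C9-N5 and C4-C8 each start as triple bonds and both go down in order. The whole change, with the reacting atoms labelled, is `Clc1ccc([C:9]#[N+:5][S-:2])cc1.C[C:8]#[CH:4]>>C[c:8]1[s:2][n:5][c:9](-c2ccc(Cl)cc2)[cH:4]1`.

Look at the two molecules in turn. The first is `Clc1ccc([C:9]#[N+:5][S-:2])cc1`, a three-atom chain with sulfur at one end, nitrogen in the middle and carbon at the other end. S2 carries a formal negative charge and N5 a formal positive one. C9 carries a benzene ring, and that ring has a chlorine atom para to C9. The second molecule is propyne, `C[C:8]#[CH:4]`, a three-carbon chain. C4 is its terminal carbon and carries one hydrogen. C8 is the inner alkyne carbon and carries the methyl group.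

The product is `C[c:8]1[cH:4][c:9](-c2ccc(Cl)cc2)[n:5][s:2]1`, an isothiazole. Its five-membered ring holds one sulfur, one nitrogen and three carbons, and it carries no formal charges. Each group stays on the atom that brought it in. The methyl group is on C8, which now stands next to S2. The chlorinated benzene ring is on C9, which now stands next to N5. The hydrogen stays on C4, and C4 lies in the ring between C8 and C9. The chlorine and the benzene ring take no part in the bond changes as drawn.

A card of this reaction's class is counted over 41 reactions that we have computed ourselves, each with a path that joins its two ends; each is, as drawn, a 1,3-dipolar cycloaddition of a nitrile sulfide to an alkyne; all of them are computed here along the path that bonds the substituted carbon of the alkyne to the sulfur end of the dipole, and pair a nitrile sulfide with a terminal alkyne; the card was counted without this reaction, of which the same holds. At ωB97M-V/def2-TZVP//B3LYP-D3(BJ)/def2-SVP in the gas phase, all energies are electronic; a barrier counts from the separated molecules. From 5.6 kcal/mol to 11.5 kcal/mol run the middle eight tenths of the card's barriers; their median, 8.4 kcal/mol, is what the card estimates for this reaction. As an estimate for a member left out, the median of the others has a mean absolute error of 1.9 kcal/mol; for 44% of the members it lies within two kcal/mol. This reaction's barrier from the calculation itself is 11.9 kcal/mol. That lies over the upper end of the span of the card's middle eight tenths. The estimate came out 3.5 kcal/mol too low, a miss larger than the card's mean error of 1.9 kcal/mol. At the saddle point, for C9-C4 the card's middle eight tenths run from 2.16 Å to 2.36 Å; the median of all, 2.24 Å, is the estimate; the calculated length, 2.25 Å, lies 0.01 Å from it; for S2-C8 the card's middle eight tenths run from 2.71 Å to 3.32 Å; the median of all, 2.85 Å, is the estimate; the calculated length, 2.84 Å, lies 0.01 Å from it. S2-C8 is the longer of the two forming bonds in the card's estimate and in the calculation alike. By how far its bonds have changed, this is an early transition state.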